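`N#C/[CH:8]=[CH:6]/[CH:2]=[CH2:1].CC(C)[CH:4]=[O:3]>>CC(C)[C@@H:4]1[CH2:1][CH:2]=[CH:6][C@@H:8](C#N)[O:3]1`

`[CH2:1]=[CH:2][CH:6]=[CH2:8].CC(C)[CH:4]=[O:3]>>CC(C)[C@H:4]1[CH2:1][CH:2]=[CH:6][CH2:8][O:3]1`

One class holds both reactions shown: taken from left to right as drawn, either one is a hetero-Diels-Alder reaction of a diene with a heterodienophile.

The cyano member and the hydrogen member share one partner: on the left-hand side of each stands the same aldehyde, its carbonyl carbon C4 bearing an isopropyl group and doubly bonded to O3. Beside it stands a chain of four carbons, C1, C2, C6 and C8, with double bonds at C1-C2 and C6-C8. On the right-hand side of each stands one molecule, a ring of six atoms: O3, C4, C1, C2, C6 and C8. Two bonds are new there. C1-C4 forms and C8-O3 forms, and these close the ring. C4-O3 drops to a single bond, C1-C2 drops to a single bond and C6-C8 drops to a single bond, while C2-C6 rises to a double bond, the one double bond of the ring. The one change of group is on C8. In the cyano member a cyano group stands on C8 on the left-hand side; in the hydrogen member a hydrogen stands in its place, which leaves C8 a methylene end. On the right-hand side the group stands on the same atom, C8, the ring carbon bonded to O3. C8 is itself one of the atoms whose bonds change, so the group sits directly on such an atom on both sides.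

Neither the kind of energy nor the level changes: each number is an electronic reaction energy at B3LYP-D3(BJ)/def2-SVP; two reaction energies within 1.0 kcal/mol of each other are too close to call; otherwise the more negative one is named as the lower; for both members the reaction energy is taken between the separate, relaxed molecules of the two sides, right-hand side less left-hand side; in the solvent model no structure is relaxed again: reactants and products stand as optimised in the gas phase. In the gas phase the cyano member shows a reaction energy of -20.3 kcal/mol, the hydrogen member one of -25.9 kcal/mol; the two differ by 5.6 kcal/mol, with the hydrogen member the lower. In a conductor-like polarizable continuum model of toluene, -18.4 kcal/mol is computed as the reaction energy of the cyano member, -24.3 kcal/mol as that of the hydrogen member; the two differ by 5.9 kcal/mol, with the hydrogen member the lower. The difference, the hydrogen member's reaction energy less the cyano member's, is what a formal exchange would cost or give: the hydrogen member's reaction forwards together with the cyano member's backwards. The shifts from the gas phase to the conductor-like model of toluene are +1.9 kcal/mol (the cyano member) and +1.6 kcal/mol (the hydrogen member); with its sign, the difference is -5.6 kcal/mol before and -5.9 kcal/mol after the change, 0.3 kcal/mol apart. Within the class (479 counted pairs from 470 reactions), this change of medium shifts a reaction energy by 1.1 kcal/mol and the difference within a pair by 0.3 kcal/mol, median sizes; in eight pairs out of ten the difference changes by at most 0.7 kcal/mol; a lower member is named in the gas phase in 337 pairs; in the conductor-like model of toluene that member stays lower in 324, gives way in none, and the call is too close in 13; this pair was itself counted. If the pair is a new one of this class, take the difference in the conductor-like model of toluene to be its value in the gas phase: within 0.7 kcal/mol of that value eight times out of ten; the lower member stays the lower in 324 of 337 pairs that can be ranked; for a single reaction energy the median shift is 1.1 kcal/mol, two times the difference's 0.3 kcal/mol or more; the counts compare one setting with the other and give no verdict on the continuum model. In this pair the difference changes by 0.3 kcal/mol, within the rule's 0.7 kcal/mol; in the gas phase as in the conductor-like model of toluene, the lower reaction energy belongs to the hydrogen member.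

How often such an estimate holds was counted on some computed cases of the class; for further cases it may hold less often.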